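`[CH:9]#[N+:6][S-:5].CC(C)N(C)[C:7]#[N:3]>>CC(C)N(C)[c:7]1[s:5][n:6][cH:9][n:3]1`

`FC(F)(F)[C:9]#[N+:6][S-:5].CC(C)N(C)[C:7]#[N:3]>>CC(C)N(C)[c:7]1[s:5][n:6][c:9](C(F)(F)F)[n:3]1`

The pair shown is made of two reactions of a single class: from left to right as drawn, a 1,3-dipolar cycloaddition of a nitrile sulfide to a cyano group each time.

One group tells the two drawings apart: C9 carries a hydrogen atom in the hydrogen member and a trifluoromethyl group in the trifluoromethyl member. On the left-hand side of each reaction stand two separate molecules. One is the nitrile sulfide, a chain of C9, N6 and S5 with a triple bond between C9 and N6, a formal plus charge on N6 and a formal minus charge on S5. The other holds a cyano group, C7 triple-bonded to N3, with C7 attached to an amine nitrogen that carries a methyl group and an isopropyl group. On the right-hand side stands one molecule with a five-membered ring and no formal charges. Both reactions make the same two new bonds: C9-N3 forms and S5-C7 forms. These close the ring, which runs S5, N6, C9, N3, C7 and back to S5. The two triple bonds of the left-hand side are gone: C9 and N6 remain neighbours in the ring, and so do N3 and C7. The changed group sits directly on C9, an atom whose bonds change, on each side: on the end carbon of the nitrile sulfide on the left, and on the ring carbon between N3 and N6 on the right.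

Two reaction energies within 1.0 kcal/mol of each other are too close to call; otherwise the more negative one is named as the lower; the structures of reactants and products were optimised once, in the gas phase, and both media use them; right-hand side less left-hand side, taken between the separate, relaxed molecules of the two sides: that is either member's reaction energy; what is compared throughout is the electronic reaction energy at B3LYP-D3(BJ)/def2-SVP. The hydrogen member's reaction energy in the gas phase amounts to -63.0 kcal/mol, the trifluoromethyl member's to -69.1 kcal/mol; the trifluoromethyl member's reaction energy is the lower of the two, by 6.1 kcal/mol. Taken in a conductor-like polarizable continuum model of acetonitrile, the reaction energy is -57.1 kcal/mol in the hydrogen member's case and -66.9 kcal/mol in the trifluoromethyl member's; the difference comes to 9.8 kcal/mol, and the lower value belongs to the trifluoromethyl member. The trifluoromethyl member's reaction energy less the hydrogen member's equals the energy of an exchange on paper, in which the trifluoromethyl member's reaction runs forwards and the hydrogen member's backwards. The hydrogen member's reaction energy shifts by +5.9 kcal/mol between the gas phase and the conductor-like model of acetonitrile; the trifluoromethyl member's shifts by +2.2 kcal/mol; the difference between the two changes by 3.7 kcal/mol, from -6.1 kcal/mol to -9.8 kcal/mol. For this class the count runs over 40 pairs, which draw on 30 reactions: by size, reaction energies shift by 4.6 kcal/mol in the median and differences change by 1.5 kcal/mol; eight in ten differences change by no more than 3.1 kcal/mol; a lower member can be named in the gas phase in 32 pairs: in the conductor-like model of acetonitrile the same member is lower in 29, the other in none, and the call is too close in 3; this pair is part of that count. Given a further pair from this class, the difference in the conductor-like model of acetonitrile can be put equal to the one in the gas phase, a rule that is off by 3.1 kcal/mol or less eight times out of ten; the lower member stays the lower in 29 of 32 pairs that can be ranked; for a single reaction energy the median shift is 4.6 kcal/mol, two times the difference's 1.5 kcal/mol or more; what is measured is the change of medium, not the error of the continuum model. Carried over unchanged, this pair's difference would be off by 3.7 kcal/mol, outside the 3.1 kcal/mol allowed; the trifluoromethyl member stays the lower member, in the gas phase and in the conductor-like model of acetonitrile.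

How often such an estimate holds was counted on some computed cases of the class; for further cases it may hold less often.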